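The bonds to be made and broken carry their atom labels in the reaction as drawn, `[BH3-:4][NH3+:6].CC/[CH:7]=[N:5]/C>>[BH2:4][NH2:6].CC[CH2:7][NH:5]C`. As drawn, from left to right, this step is a transfer of two hydrogens from an amine borane to an imine. H6-N5 and H4-C7 form; H6-N6 and B4-H4 break. H6 passes from N6 to N5, and H4 passes from B4 to C7. On the left, the amine borane joins B4, which bears three hydrogens and a formal negative charge, to N6, which bears three hydrogens and a formal positive charge. The imine joins C7 and N5 by a double bond; C7 carries an ethyl group and one hydrogen, and N5 carries a methyl group. On the right, the boron-nitrogen molecule is neutral as drawn, with two hydrogens on B4 and two on N6. The second product is an amine: C7-N5 drops to a single bond, C7 holds two hydrogens beside its ethyl group, and N5 holds the former H6 beside its methyl group. Each reaction energy is taken between the separate, relaxed molecules of the two sides; electronic energies in the gas phase are used throughout; the geometries come from B3LYP-D3(BJ)/def2-SVP and stay the same at both levels. This step's reaction energy is -26.3 kcal/mol at B3LYP-D3(BJ)/def2-SVP and -25.6 kcal/mol at B3LYP-D3(BJ)/def2-TZVP: the reaction energy shifts by +0.7 kcal/mol. Within the class, over 127 counted steps, the shift has a median of +1.1 kcal/mol, eight of ten from +0.5 kcal/mol to +1.8 kcal/mol; among those counted, this step lies inside that span. For a further step of this class, its reaction energy at B3LYP-D3(BJ)/def2-SVP plus 1.1 kcal/mol stands for the one at B3LYP-D3(BJ)/def2-TZVP, usually to within 0.7 kcal/mol, as far as that span reaches from the median; the margin is on the shift between the two levels alone, not on how accurate either level is. Worked on this step, -26.3 kcal/mol plus 1.1 kcal/mol makes -25.2 kcal/mol, where B3LYP-D3(BJ)/def2-TZVP gives -25.6 kcal/mol; the difference, 0.4 kcal/mol, is inside the margin.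

How often such an estimate holds was counted on some computed cases of the class; for further cases it may hold less often.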